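The forecaster thought of the three-membered ring before anything else and expected its bent double bond to be an excellent partner. The structures that set off this thought make up the step `CC(=O)[N-:6]/[N+:7](C)=[N:2]/C.C1[CH:4]=[CH:8]1>>CC(=O)[N:6]1[N:7](C)[N:2](C)[C@H:4]2C[C@@H:8]12`.

The step drawn here, read from left to right, is a 1,3-dipolar cycloaddition of an azimine to an alkene.

Which atoms belong to which molecule? In this step, partner A is `C/[N:2]=[N+:7](\C)[N-:6]C(C)=O`, which bears N2, N6 and N7, and partner B is `[CH:8]1=[CH:4]C1`, which bears C4 and C8. N6 carries the acetyl group, while N7 and N2 each carry a methyl group. N7 stands in the middle of the three nitrogens with a formal positive charge, and N6 has the formal negative charge. C4 and C8 share the double bond, and both are bonded to the methylene group of the small ring. As drawn, the new bonds N2-C4 and N6-C8 close a five-membered ring fused to the three-membered one. N2-N7 and C4-C8 each drop to a single bond.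

What should such a pair do on the way to the transition state? The forecaster reasoned that C4 and C8 would move toward tetrahedral geometry and release a great deal of energy. It concluded that so exothermic a step would have an early transition state.

How hard should the addition be? The forecaster assumed that the dipole would have no special stabilisation (mistakenly, since the acetyl group delocalises the negative charge on N6) and would react readily. It expected a low barrier above the complex of the two partners.

What should the two new bonds look like? The forecaster reasoned that the acetyl group would pull electron density from N6 and make that end the electrophilic one. It thought the methyl-bearing N2 would be the nucleophilic end. The electrophilic end should engage the alkene first, and the forecaster inferred that N6-C8 would be the shorter bond at the saddle point. Both bonds should remain long in an early transition state.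

Now to the energies. Here, unless something else is named, an energy here is an electronic energy at ωB97M-V/def2-TZVP on geometries from B3LYP-D3(BJ)/def2-SVP in the gas phase, and a barrier is counted from the complex of the two partners. The path followed is the exo one, and the reacting atoms form a ring of five atoms at the transition state. The path runs in one stage.

How high is the climb? It comes out as an 8.0 kcal/mol barrier in electronic energy above the complex of the two partners at ωB97M-V/def2-TZVP//B3LYP-D3(BJ)/def2-SVP in the gas phase. The blind forecast of 8.0 kcal/mol for the barrier in electronic energy above the complex of the two partners at ωB97M-V/def2-TZVP//B3LYP-D3(BJ)/def2-SVP in the gas phase is exactly the calculated value and counts as a hit.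

What does the whole step release? Between its two ends the calculation finds a -58.8 kcal/mol reaction energy in electronic energy between the minima at the two ends of the path at ωB97M-V/def2-TZVP//B3LYP-D3(BJ)/def2-SVP in the gas phase.

What does each partner pay to reach the saddle point? The electronic distortion energy of partner A at B3LYP-D3(BJ)/def2-SVP in the gas phase, 5.4 kcal/mol, and that of partner B, 4.9 kcal/mol, are about the same. Set against that stands an electronic interaction energy of -12.1 kcal/mol between the two distorted partners at the transition state at B3LYP-D3(BJ)/def2-SVP in the gas phase.

How long are the new bonds? The product supplies the yardstick, with N2-C4 at 1.45 Å at the product end of the path and N6-C8 at 1.45 Å. At the saddle point, the optimised structure has N2-C4 at 2.20 Å at the transition state. The forecast of 2.30 Å for N2-C4 is 0.10 Å longer than the calculated value and counts as a hit. The second new bond appears with N6-C8 at 2.37 Å. The forecast of 2.12 Å for N6-C8 is 0.25 Å shorter than the calculated value. Side by side, N2-C4 at the transition state, 2.20 Å, is shorter than N6-C8, 2.37 Å. The forecast that N6-C8 would be the shorter bond does not hold.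

How far has the bonding come at that point? For this question, bond orders are Wiberg bond orders in the IAO basis and charges are IAO charges, at B3LYP-D3(BJ)/def2-SVP. The new bonds carry a bond order of 0.28 for N2-C4 at the transition state and a bond order of 0.22 for N6-C8. The bonds already present in the partners carry a bond order of 1.40 for N2-N7, a bond order of 1.25 for N7-N6 and a bond order of 1.62 for C4-C8. Measured against the whole path, N2-C4 stands at 28% of its change in bond order, and N6-C8 stands at 21% of its change in bond order. The two forming bonds have made 25% of their change in bond order on average. The blind forecast that the transition state would be early holds: this is an early transition state.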